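On seeing the structures the forecaster thought of the boron atom and its two methoxy groups. The step is drawn as `CO[B:6](OC)[CH2:8]/[CH:5]=[CH:3]/C(F)F>>CO[B:6](OC)[C@H:3](C(F)F)[CH:5]=[CH2:8]`. As drawn, from left to right, this step is a 1,3-borotropic shift of an allylboron compound. B6 starts on the methylene end C8 and carries the two methoxy groups. C3 stands at the other end of the three-carbon chain and bears the difluoromethyl group. In the product B6 stands on C3, and the double bond lies between C8 and C5 at the end of the chain. So B6-C3 forms and B6-C8 breaks, while C8-C5 rises to a double bond and C5-C3 drops to a single bond.

The forecaster reasoned that the oxygen lone pairs would donate into the vacant boron p orbital. That donation should make boron a much weaker electrophile and should make the bridging geometry costlier. The forecaster argued that the difluoromethyl group would draw electron density from C3 and that this carbon would become a poorer nucleophile. Both effects were expected to push the barrier up. The forecaster pictured a compact four-centred arrangement with boron bridging C8 and C3. Both partial bonds to boron should be longer than a normal single bond, and boron should stand about equally far from the two carbons. The forecaster reasoned that the weaker donor character of C3 would leave B6-C3 slightly longer than B6-C8. The transition state itself should be central between reactant and product.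

Now the optimised path. The saddle point has a single imaginary frequency of 481i cm-1. The path has a single stage. First comes the bond that must break. The reactant has B6-C8 at 1.59 Å at the reactant end of the path, and the computed saddle structure has B6-C8 at 1.88 Å at the transition state. On this contact, the forecast of 2.15 Å for B6-C8 is 0.27 Å longer than the calculated value. The other carbon comes next. The product has B6-C3 at 1.61 Å at the product end of the path, and the saddle structure in the calculation has B6-C3 at 1.92 Å at the transition state. The forecast of 2.25 Å for B6-C3 is 0.33 Å longer than the calculated value.

What does it cost to reach that structure? One convention applies to the energies: unless something else is named, an energy here is an electronic energy at M06-2X/def2-TZVP on geometries from B3LYP-D3(BJ)/def2-SVP in the gas phase, and a barrier is counted from the minimum at the reactant end of the path. The climb comes out as a 37.9 kcal/mol barrier in electronic energy above the minimum at the reactant end of the path at M06-2X/def2-TZVP//B3LYP-D3(BJ)/def2-SVP in the gas phase. The blind forecast of 32.0 kcal/mol for the barrier in electronic energy above the minimum at the reactant end of the path at M06-2X/def2-TZVP//B3LYP-D3(BJ)/def2-SVP in the gas phase lies 5.9 kcal/mol under the calculated value. The step as a whole carries a reaction energy in electronic energy between the minima at the two ends of the path at M06-2X/def2-TZVP//B3LYP-D3(BJ)/def2-SVP in the gas phase that comes to 0.9 kcal/mol.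

How far have the bonds come at the saddle point? Bond orders are Wiberg bond orders in the IAO basis and charges are IAO charges, at B3LYP-D3(BJ)/def2-SVP. The two bonds to boron show a bond order of 0.44 for B6-C3 at the transition state and a bond order of 0.50 for B6-C8. The allyl carbons show a bond order of 1.29 for C8-C5 and a bond order of 1.29 for C5-C3. Set against the two ends of the path, B6-C3 has covered 48% of the way to its product bond order, and B6-C8 has covered 47% of the way to its product bond order. B6-C3 and B6-C8 are about equally far along at the transition state, with a synchronicity of 0.99 at the transition state. In the motion across the saddle point, B6-C3 makes up 47% of the stretching of the two forming and breaking bonds in the imaginary mode, and B6-C8 makes up 53% of the stretching of the two forming and breaking bonds in the imaginary mode. On average the two forming and breaking bonds stand at 48% of their change in bond order at the transition state. The blind forecast that the transition state would be central holds: the saddle point is central.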